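Notes to self, this step as drawn: `C[S:2]Cc1cccc(C(F)(F)F)c1.C[CH2:4][Cl:9]>>C[S@@+:2](Cc1cccc(C(F)(F)F)c1)[CH2:4]C.[Cl-:9]`.

First thought on seeing the structures: the forecaster pictured the sulfur attacking the methylene carbon from the back side and chloride leaving. As drawn, from left to right, this step is a bimolecular alkylation of a sulfide by an alkyl halide to a sulfonium salt. Partner A is `C[S:2]Cc1cccc(C(F)(F)F)c1`, which bears S2, and partner B is `C[CH2:4][Cl:9]`, which bears C4 and Cl9.

Reading the drawing: S2 carries a methyl group and a benzylic methylene, and the ring on that methylene bears the trifluoromethyl group. C4 is the methylene of the ethyl chain and holds Cl9. S2-C4 forms and C4-Cl9 breaks. Two neutral molecules go in, and a sulfonium cation and a chloride anion come out.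

The forecaster judged that a sulfide would be a nucleophile of limited power and that chloride on a primary carbon would leave with moderate ease. It reasoned that the trifluoromethyl group would pull electron density through the benzylic methylene and weaken the sulfur as a nucleophile. The forecaster expected the ethyl chain to get in the way a little at the back side. It also expected the polar medium to stabilise the transition state because charge separation would arise from two neutral partners. The forecaster concluded that the barrier would stand somewhat above that of a plain dialkyl sulfide.

For the geometry, the forecaster reasoned that the carbon-chlorine bond would be stretched well beyond its normal length because chloride would have to carry substantial negative charge. It reasoned that a large, soft atom like sulfur would keep the forming bond long. The forecaster expected both partial bonds to be stretched by similar fractions and concluded that the transition state would be central.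

Now the calculation. The path runs in one stage, and the saddle point carries a single imaginary frequency of 377i cm-1. The motion in that mode is shared: of the stretching of the two forming and breaking bonds in the imaginary mode, S2-C4 makes up 51%.

How high is the climb? Energies are given in enthalpy at ωB97M-V/def2-TZVP//B3LYP-D3(BJ)/ma-def2-SVP (with p functions on hydrogen) in a conductor-like polarizable continuum model of acetonitrile, unless something else is named, and a barrier is counted from the complex of the two partners; the geometries were optimised in that medium too. The computed climb is a barrier in enthalpy above the complex of the two partners at ωB97M-V/def2-TZVP//B3LYP-D3(BJ)/ma-def2-SVP (with p functions on hydrogen) in a conductor-like polarizable continuum model of acetonitrile that comes to 26.5 kcal/mol. The blind forecast of 24.0 kcal/mol for the barrier in enthalpy above the complex of the two partners at ωB97M-V/def2-TZVP//B3LYP-D3(BJ)/ma-def2-SVP (with p functions on hydrogen) in a conductor-like polarizable continuum model of acetonitrile came out 2.5 kcal/mol too low. For the step as a whole, the calculation has a reaction energy of -1.3 kcal/mol in enthalpy between the minima at the two ends of the path at ωB97M-V/def2-TZVP//B3LYP-D3(BJ)/ma-def2-SVP (with p functions on hydrogen) in a conductor-like polarizable continuum model of acetonitrile.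

Next, the breaking bond. The optimised structures show a C4-Cl9 distance of 1.84 Å at the reactant end of the path and a C4-Cl9 distance of 2.46 Å at the transition state. The forecast of 2.35 Å for C4-Cl9 came out 0.11 Å too short, which counts as a hit.

On to the forming bond, where the saddle point has an S2-C4 distance of 2.50 Å. The forecast of 2.45 Å for S2-C4 came out 0.05 Å too short, which counts as a hit. The finished bond has an S2-C4 distance of 1.83 Å at the product end of the path.

Which way does electron density go? The frontier levels in question are the HOMO of partner A at -6.4 eV at B3LYP-D3(BJ)/ma-def2-SVP (with p functions on hydrogen) and the LUMO of partner B at 0.1 eV at B3LYP-D3(BJ)/ma-def2-SVP (with p functions on hydrogen). The opposite pairing involves the HOMO of partner B at -8.3 eV at B3LYP-D3(BJ)/ma-def2-SVP (with p functions on hydrogen) and the LUMO of partner A at -1.2 eV at B3LYP-D3(BJ)/ma-def2-SVP (with p functions on hydrogen). The gap from the HOMO of partner A to the LUMO of partner B at B3LYP-D3(BJ)/ma-def2-SVP (with p functions on hydrogen), 6.5 eV, is smaller than the gap from the HOMO of partner B to the LUMO of partner A at B3LYP-D3(BJ)/ma-def2-SVP (with p functions on hydrogen), 7.1 eV.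

Now the charges. Bond orders are Wiberg bond orders in the IAO basis and charges are IAO charges, at B3LYP-D3(BJ)/ma-def2-SVP (with p functions on hydrogen). The sulfur end has a charge of 0.04 e on S2 at the reactant end of the path and a charge of 0.26 e on S2 at the transition state. The attacked carbon has a charge of -0.18 e on C4 at the reactant end of the path and a charge of -0.09 e on C4 at the transition state. The departing atom has a charge of -0.19 e on Cl9 at the reactant end of the path and a charge of -0.70 e on Cl9 at the transition state. Counted by molecule, partner A has given up 0.32 e of charge at the transition state, and partner B has taken up 0.32 e of charge at the transition state.

Last question: where on the path does the saddle point sit? The computed structure has a bond order of 0.40 for S2-C4 at the transition state and a bond order of 0.38 for C4-Cl9. Measured as progress, S2-C4 has made 41% of its change in bond order, and C4-Cl9 has made 60% of its change in bond order. The two forming and breaking bonds have made 51% of their change in bond order on average, and the calculation gives a synchronicity of 0.81 at the transition state. The blind forecast that the transition state would be central holds: the transition state is central.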